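On seeing `CC(=O)c1ccc([CH:6]2[CH:4]=[CH:9][CH:1]=[CH:8]2)cc1` and `CC(=O)c1ccc([C:6]2=[CH:4][CH:9]=[CH:1][CH2:8]2)cc1`, the forecaster thought at once of a hydrogen wandering round a five-membered carbon ring. The drawn structures show what has to happen. H6 stands on C6, the one saturated carbon of the ring, which also bears the acetylphenyl group. In the product the former H6 stands on the neighbouring ring carbon C8. H6-C6 breaks and H6-C8 forms. The two double bonds are redrawn round the ring: C6-C4 rises to a double bond, C4-C9 drops to a single bond, C9-C1 rises to a double bond, C1-C8 drops to a single bond. The labelled reaction is `CC(=O)c1ccc([C@H:6]2[CH:4]=[CH:9][CH:1]=[CH:8]2)cc1>>CC(=O)c1ccc([C:6]2=[CH:4][CH:9]=[CH:1][CH2:8]2)cc1`.

The forecaster reasoned that a single hydrogen would bridge the two ends of the five-carbon fragment. To the forecaster the ring was expected to keep these two carbons close from the start. The forecaster argued that shifts of this kind in related rings set the scale of the barrier, and it reasoned that the aryl group on C6 should weaken the bond to be broken through delocalisation. The barrier was therefore expected to lie a little under that of the ring without substituent. The forecaster judged that the acetyl group should count for little in a shift without much charge separation. The hydrogen was expected to sit roughly midway between the two carbons, with both partial bonds stretched beyond their usual length. The forecaster thought that the product should gain from the conjugation of the aryl group with the diene, so the breaking bond was guessed to be a little shorter than the forming one. As to its place on the path, the transition state was expected to be central.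

The geometry comes before the energy. In the optimised reactant the bond to be given up appears as H6-C6 measuring 1.11 Å at the reactant end of the path. At the saddle point the calculation finds H6-C6 measuring 1.29 Å at the transition state. The forecast of 1.40 Å for H6-C6 is 0.11 Å longer than the calculated value and counts as a hit. The new bond appears there as H6-C8 measuring 1.34 Å, and it ends as H6-C8 measuring 1.11 Å at the product end of the path. On this second distance, the blind forecast of 1.46 Å for H6-C8 at the transition state is 0.12 Å longer than the calculated value and counts as a hit. The saddle point has a single imaginary frequency of 1172i cm-1, and the path has a single stage.

The height of the saddle point is the next question, and a convention is needed for it: unless something else is named, an energy here is an electronic energy at ωB97M-V/def2-TZVP on geometries from B3LYP-D3(BJ)/def2-SVP in the gas phase, and a barrier is counted from the reactant at its lowest located minimum. The computed climb amounts to a barrier of 24.0 kcal/mol in electronic energy above the reactant at its lowest located minimum at ωB97M-V/def2-TZVP//B3LYP-D3(BJ)/def2-SVP in the gas phase. The blind forecast of 25.0 kcal/mol for the barrier in electronic energy above the reactant at its lowest located minimum at ωB97M-V/def2-TZVP//B3LYP-D3(BJ)/def2-SVP in the gas phase lies 1.0 kcal/mol over the calculated value and counts as a hit. Across the step the calculation gives a reaction energy of -5.1 kcal/mol in electronic energy between the separate, relaxed molecules of the two sides at ωB97M-V/def2-TZVP//B3LYP-D3(BJ)/def2-SVP in the gas phase.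

There remains the question of where on the way from reactant to product the saddle point stands. It is answered from bond orders, and bond orders are Wiberg bond orders in the IAO basis and charges are IAO charges, at B3LYP-D3(BJ)/def2-SVP. The two bonds to hydrogen show up as H6-C6 with a bond order of 0.46 at the transition state and H6-C8 with a bond order of 0.40. In terms of progress, H6-C6 has covered 49% of the way to its product bond order, and H6-C8 has covered 43% of the way to its product bond order. For the pair, on average the two forming and breaking bonds stand at 46% of their change in bond order. The ring bonds are described by C6-C4 with a bond order of 1.29, C4-C9 with a bond order of 1.50 and C9-C1 with a bond order of 1.41, and the whole set of changes has a synchronicity of 0.94 at the transition state. Regarding the place of the saddle point, the blind forecast that the transition state would be central holds: this is a central transition state.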